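`C=C[N+:1](O)([O-:9])[CH2:2]C`

A vinyl group, a hydroxyl group, the oxygen O9 and an ethyl group sit on the nitrogen N1 in `C=C[N+:1](O)([O-:9])[CH2:2]C>>C=C[N:1](O)[O:9][CH2:2]C`. Sorted by what happens to the bonds, this step stands with steps that start from one molecule, from a public data set, recomputed at one level, in which likewise a carbon-oxygen bond forms and a carbon-nitrogen bond breaks. The class takes in which changing bonds share an atom and leaves out all else in a structure; in size the members go up to 10 non-hydrogen atoms.

What sits at each reacting atom? N1 carries a formal positive charge and four bonds: one to an alkene carbon of the vinyl group, one to the oxygen of the hydroxyl group, one to O9 and one to C2. O9 is bonded to N1 alone and carries a formal negative charge, so the neutral reactant holds its two formal charges on neighbouring atoms. C2 is the methylene carbon of the ethyl group: besides N1, it bears two hydrogens and the methyl carbon.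

Which bonds change? C2-O9 forms and C2-N1 breaks. The two changing bonds share C2, the one atom that changes its partner. At the saddle point, N1, C2 and O9 form a ring of three atoms.

What is new in the product? O9 now bears the ethyl group and links it to N1. N1 and O9 carry no formal charge, and N1 has three bonds.

B3LYP-D3(BJ)/def2-SVP, gas phase, for energies, geometries and harmonic frequencies alike; in this class one molecule passes through the saddle point, and both barriers count from the minimum at the reactant end of the path. The zero-point energy is the vibrational energy left at absolute zero; the saddle point's share less the starting point's is added to the electronic barrier. The electronic barrier of this step, 61.4 kcal/mol, becomes 59.3 kcal/mol with zero-point energy: the correction amounts to -2.1 kcal/mol. Among 137 steps of this class the correction runs from -2.7 kcal/mol to -0.9 kcal/mol in four cases of five, with -2.1 kcal/mol as its median; the step told here lies inside that range. To estimate a further step of this class, take 2.1 kcal/mol off its electronic barrier and expect to be within 1.2 kcal/mol, as for at least four in five counted steps. On this step the rule predicts 59.3 kcal/mol, the calculation finds 59.3 kcal/mol, 0.0 kcal/mol away, inside the margin.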